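Look at the two partners on the board: `COC(=O)[c:1]1[cH:6][cH:9]oc(=O)[cH:8]1.CC(=O)[C:2]#[CH:5]>>COC(=O)[C:1]1=[CH:6][C@@H:9]2OC(=O)[C@H:8]1[CH:5]=[C:2]2C(C)=O`. What sits on the reacting atoms of `COC(=O)[c:1]1[cH:6][cH:9]oc(=O)[cH:8]1`? The ring has six members, one of them an oxygen. C9 is bonded to that ring oxygen, and C8 is bonded to the lactone carbonyl carbon. C1, which lies next to C8, carries the methyl ester group. And in `[CH:5]#[C:2]C(C)=O`? C5 carries a hydrogen, and C2 carries the acetyl group. Which bonds must change? C8-C5 forms and C9-C2 forms, so the pyrone ring ends up bridged. C1-C6 rises to a double bond, while C8-C1 and C6-C9 each drop to a single bond. C5-C2 is drawn triple on the left and double on the right.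

The step drawn here, read from left to right, is a Diels-Alder reaction of a 2-pyrone with an alkyne.

How hard should that be? The forecaster reasoned that the acetyl group would leave the alkyne poor in electrons. It argued that the ester group on C1 and the lactone carbonyl would pull density from the ring as well, and it judged the orbital match mediocre. It also expected a cost from the delocalized ring character given up at C8 and C9. Both effects should push the barrier above that of a simple diene and alkene. And the energy of the whole step? The forecaster reasoned that trading two pi bonds for two sigma bonds would be strongly favourable, but it expected the new double bond in a bicyclic skeleton and the lost delocalization to take part of that back.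

Now to the calculation. You need one convention from here on: unless something else is named, an energy here is an electronic energy at ωB97M-V/def2-TZVP on geometries from B3LYP-D3(BJ)/def2-SVP in the gas phase, and a barrier is counted from the separated molecules. How high is the pass, then? The saddle point stands at a barrier of 17.5 kcal/mol in electronic energy above the separated molecules at ωB97M-V/def2-TZVP//B3LYP-D3(BJ)/def2-SVP in the gas phase. The blind forecast of 27.0 kcal/mol for the barrier in electronic energy above the separated molecules at ωB97M-V/def2-TZVP//B3LYP-D3(BJ)/def2-SVP in the gas phase was 9.5 kcal/mol too high.

What happens when you keep the structures and change the method? Keeping the structures of the saddle point and of the minima on both sides as B3LYP-D3(BJ)/def2-SVP gave them, the barrier in electronic energy above the separated molecules in the gas phase is 12.8 kcal/mol at B3LYP-D3(BJ)/def2-SVP, 15.6 kcal/mol at B3LYP-D3(BJ)/def2-TZVP, 15.2 kcal/mol at M06-2X/6-31G(d), 17.8 kcal/mol at M06-2X/def2-TZVP and 17.5 kcal/mol at ωB97M-V/def2-TZVP. Now step through the differences one at a time. Set against B3LYP-D3(BJ)/def2-SVP, B3LYP-D3(BJ)/def2-TZVP//B3LYP-D3(BJ)/def2-SVP raises the barrier, counted from the separated molecules, by 2.8 kcal/mol, both in electronic energy in the gas phase. Next, set against B3LYP-D3(BJ)/def2-SVP, M06-2X/6-31G(d)//B3LYP-D3(BJ)/def2-SVP raises the barrier, counted from the separated molecules, by 2.4 kcal/mol, both in electronic energy in the gas phase. And for the third comparison, set against B3LYP-D3(BJ)/def2-SVP, M06-2X/def2-TZVP//B3LYP-D3(BJ)/def2-SVP raises the barrier, counted from the separated molecules, by 5.0 kcal/mol, both in electronic energy in the gas phase.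

What does a surrounding continuum do to the barrier? Going from the gas phase to a conductor-like polarizable continuum model of acetonitrile at B3LYP-D3(BJ)/def2-SVP, in electronic energy, raises the barrier, counted from the separated molecules, by 1.1 kcal/mol. Its companion model comes next: going from the gas phase to the SMD (solvation model based on density) continuum model of acetonitrile at B3LYP-D3(BJ)/def2-SVP, in electronic energy, moves the barrier, counted from the separated molecules, by 0.4 kcal/mol, which counts as about the same. In the second solvent, going from the gas phase to a conductor-like polarizable continuum model of toluene at B3LYP-D3(BJ)/def2-SVP, in electronic energy, moves the barrier, counted from the separated molecules, by 0.5 kcal/mol, which counts as about the same, and going from the gas phase to the SMD (solvation model based on density) continuum model of toluene at B3LYP-D3(BJ)/def2-SVP, in electronic energy, moves the barrier, counted from the separated molecules, by 0.5 kcal/mol, which counts as about the same.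

Where does the step lead? The path ends with a reaction energy in electronic energy between the minima at the two ends of the path at ωB97M-V/def2-TZVP//B3LYP-D3(BJ)/def2-SVP in the gas phase that comes to -40.0 kcal/mol. Beside it stands a reaction energy in electronic energy between the minima at the two ends of the path at B3LYP-D3(BJ)/def2-SVP in the gas phase that comes to -36.7 kcal/mol. Next comes a reaction energy in electronic energy between the separate, relaxed molecules of the two sides at ωB97M-V/def2-TZVP//B3LYP-D3(BJ)/def2-SVP in the gas phase that comes to -46.5 kcal/mol. The blind forecast of -21.0 kcal/mol for the reaction energy in electronic energy between the separate, relaxed molecules of the two sides at ωB97M-V/def2-TZVP//B3LYP-D3(BJ)/def2-SVP in the gas phase was 25.5 kcal/mol too high.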